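`COC(=O)[C:4]1=[C:6](C(F)(F)F)[C@@H:2]2CC[C@H:8]1[C:3]2=[O:1]`

The bonds at stake are C2-C3 and C8-C3, in the reaction as drawn: `COC(=O)[C:4]1=[C:6](C(F)(F)F)[C@@H:2]2CC[C@H:8]1[C:3]2=[O:1]>>COC(=O)[C:4]1=[CH:8]CC[CH:2]=[C:6]1C(F)(F)F.[C-:3]#[O+:1]`. The step drawn here, read from left to right, is a cheletropic loss of carbon monoxide from a cyclic ketone to a diene.

The ketone on the left is a bridged bicyclic molecule: a six-membered carbon ring spanned by a one-carbon carbonyl bridge. C3 is the carbonyl carbon, double-bonded to O1, and it is attached to C2 and C8, the two bridgehead atoms, each of which bears one hydrogen. One link between these bridgeheads consists of two methylene groups. The other runs through C6 and C4, which share a carbon-carbon double bond; C6 is attached to C2 and C4 to C8. C6 bears the trifluoromethyl group and C4 the methyl ester group.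

On the right stand two separate molecules. One is carbon monoxide, made up of C3 and O1 and drawn with a triple bond, a negative formal charge on C3 and a positive formal charge on O1. The other is the diene, a six-membered carbon ring with two adjacent double bonds. C2 and C8 are the ends of the diene, and C6 and C4 are its inner carbons.

C2-C3 and C8-C3 are gone on this side. C2-C6 rises to a double bond, C4-C8 rises to a double bond, and C6-C4 drops to a single bond. C3-O1 rises to a triple bond. No pair of atoms that is unconnected on the left is bonded on the right.

By reaction energy is meant the difference between the separate, relaxed molecules of the two sides; all energies are electronic energies in the gas phase; the geometries come from B3LYP-D3(BJ)/def2-SVP and stay the same at both levels. This step's reaction energy is 9.7 kcal/mol at B3LYP-D3(BJ)/def2-SVP and 4.0 kcal/mol at B3LYP-D3(BJ)/def2-TZVP, a shift of -5.7 kcal/mol. Among the 454 steps counted for this class, the shift has its median at -6.3 kcal/mol; -6.9 kcal/mol to -5.6 kcal/mol holds eight of ten; among those counted, this step lies inside that span. With a further step of this class in hand, its reaction energy at B3LYP-D3(BJ)/def2-SVP less 6.3 kcal/mol stands for the one at B3LYP-D3(BJ)/def2-TZVP; 0.7 kcal/mol is the margin (how far that span reaches from its median); the margin is on the shift between the two levels alone, not on how accurate either level is. On this step: 9.7 kcal/mol less 6.3 kcal/mol gives 3.4 kcal/mol, against 4.0 kcal/mol at B3LYP-D3(BJ)/def2-TZVP; the two values lie 0.6 kcal/mol apart, inside the margin.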